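`C[CH:5]1[NH:9][CH:8](O)[NH:1]1`

Four atoms carry every bond change in this case: N1, C5, N9 and C8, which at the saddle point form a ring of four reacting atoms. The reactant `C[CH:5]1[NH:9][CH:8](O)[NH:1]1` holds these atoms joined in the order C5, N9, C8, N1 and back to C5. C5 bears a methyl group and C8 a hydroxyl group; each nitrogen bears one hydrogen. The whole step reads `C[CH:5]1[NH:9][CH:8](O)[NH:1]1>>[H]/[N:9]=[CH:8]/O.[H]/[N:1]=[CH:5]\C`. C8-N1 breaks and C5-N9 breaks, and the molecule falls apart into two fragments. In the drawn products C8-N9 rises to a double bond and C5-N1 rises to a double bond. One fragment, `[H]/N=C/O`, keeps the hydroxyl group; the other, `[H]/N=C\C`, keeps the methyl group.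

What the structures leave open is the energy. How high is the saddle point above the reactant minimum? On which side of the reactant minimum does the product minimum lie? And how much of either answer belongs to the level at which it is evaluated? The saddle point and the minima on both sides of it were optimised at B3LYP-D3(BJ)/def2-SVP; every further level is a single point on those structures. A convention is needed before any value is quoted: unless something else is named, an energy here is an electronic energy at B3LYP-D3(BJ)/def2-SVP in the gas phase, and a barrier is counted from the minimum at the reactant end of the path.

At the level of the geometries the cleavage has a 46.5 kcal/mol barrier in electronic energy above the minimum at the reactant end of the path at B3LYP-D3(BJ)/def2-SVP in the gas phase. Between the two ends of the path lies a reaction energy of -4.4 kcal/mol in electronic energy between the minima at the two ends of the path at B3LYP-D3(BJ)/def2-SVP in the gas phase.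

The next level in turn yields a 48.7 kcal/mol barrier in electronic energy above the minimum at the reactant end of the path at M06-2X/def2-TZVP//B3LYP-D3(BJ)/def2-SVP in the gas phase. As for the shift, in electronic energy in the gas phase, the change from B3LYP-D3(BJ)/def2-SVP to M06-2X/def2-TZVP//B3LYP-D3(BJ)/def2-SVP raises the barrier, counted from the minimum at the reactant end of the path, by 2.2 kcal/mol. For the two ends of the path this level returns a reaction energy of -2.1 kcal/mol in electronic energy between the minima at the two ends of the path at M06-2X/def2-TZVP//B3LYP-D3(BJ)/def2-SVP in the gas phase.

The remaining level assigns the step a 47.5 kcal/mol barrier in electronic energy above the minimum at the reactant end of the path at ωB97M-V/def2-TZVP//B3LYP-D3(BJ)/def2-SVP in the gas phase. Its companion value for the ends of the path is a reaction energy of -2.1 kcal/mol in electronic energy between the minima at the two ends of the path at ωB97M-V/def2-TZVP//B3LYP-D3(BJ)/def2-SVP in the gas phase.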